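`F/[CH:3]=[CH:9]/[CH:4]=[CH2:8].N#CCOC(=O)[CH:5]=[CH2:1]`

Six atoms make up the ring in which the bonds change: C3, C9, C4 and C8 of the diene `F/[CH:3]=[CH:9]/[CH:4]=[CH2:8]`, and C5 and C1 of the alkene in the ester `N#CCOC(=O)[CH:5]=[CH2:1]`. What can be read off the drawings? C3 carries the fluorine and C8 is the methylene end of the diene; C5 carries the ester group and C1 is the methylene end of the alkene. On every route C4-C9 rises to a double bond; C8-C4 drops to a single bond, C9-C3 drops to a single bond, C1-C5 drops to a single bond. The fork lies in the two bonds that form. In the ortho pairing C8-C1 forms and C3-C5 forms; in the meta pairing C8-C5 forms and C3-C1 forms. Each pairing then goes by two names, exo and endo, with the same bonds. The products are `N#CCOC(=O)[C@H]1CCC=C[C@@H]1F` on the exo ortho path, `N#CCOC(=O)[C@H]1CCC=C[C@H]1F` on the endo ortho path, `N#CCOC(=O)[C@@H]1CC=C[C@@H](F)C1` on the exo meta path and `N#CCOC(=O)[C@H]1CC=C[C@@H](F)C1` on the endo meta path.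

One convention has to stand before any bond is assessed: by bond order is meant the Wiberg bond order in the IAO basis, at B3LYP-D3(BJ)/def2-SVP. Then the open questions. How far has each new bond come at each transition state? How high is each barrier above the common zero? Do the pairings separate the barriers, or do the names exo and endo? Can any one path be singled out at all?

Start with the exo ortho path. What has to be known is the geometry of its saddle point, and the optimised structure has 2.06 Å for C8-C1 and 2.53 Å for C3-C5 at the transition state of the exo ortho path. A second measure comes from the bond orders: C8-C1 has covered 45% of the way to its product bond order, and C3-C5 has covered 22% of the way to its product bond order. A barrier needs a zero and a method: unless something else is named, an energy here is an electronic energy at ωB97M-V/def2-TZVP on geometries from B3LYP-D3(BJ)/def2-SVP in the gas phase, and a barrier is counted from the separated molecules. This path has a barrier on the exo ortho path of 15.2 kcal/mol in electronic energy above the separated molecules at ωB97M-V/def2-TZVP//B3LYP-D3(BJ)/def2-SVP in the gas phase. Its two sides are separated by a reaction energy of -48.1 kcal/mol in electronic energy between the separate, relaxed molecules of the two sides at ωB97M-V/def2-TZVP//B3LYP-D3(BJ)/def2-SVP in the gas phase on the exo ortho path.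

Does the endo name alter any of this? The endo ortho saddle point shows 2.06 Å for C8-C1 and 2.52 Å for C3-C5 at the transition state of the endo ortho path. In the calculation, C8-C1 has covered 45% of the way to its product bond order, and C3-C5 has covered 22% of the way to its product bond order. The path has a barrier on the endo ortho path of 14.2 kcal/mol in electronic energy above the separated molecules at ωB97M-V/def2-TZVP//B3LYP-D3(BJ)/def2-SVP in the gas phase. Its two sides are separated by a reaction energy of -47.6 kcal/mol in electronic energy between the separate, relaxed molecules of the two sides at ωB97M-V/def2-TZVP//B3LYP-D3(BJ)/def2-SVP in the gas phase on the endo ortho path.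

Now the meta pairing, with C8 joined to C5 and C3 joined to C1. The exo meta saddle point has 2.45 Å for C8-C5 and 2.09 Å for C3-C1 at the transition state of the exo meta path. Computed bond orders add that C8-C5 has covered 27% of the way to its product bond order, and C3-C1 has covered 42% of the way to its product bond order. This path shows a barrier on the exo meta path of 15.8 kcal/mol in electronic energy above the separated molecules at ωB97M-V/def2-TZVP//B3LYP-D3(BJ)/def2-SVP in the gas phase. Between its two sides stands a reaction energy of -49.1 kcal/mol in electronic energy between the separate, relaxed molecules of the two sides at ωB97M-V/def2-TZVP//B3LYP-D3(BJ)/def2-SVP in the gas phase on the exo meta path.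

The endo meta saddle point remains, with 2.44 Å for C8-C5 and 2.09 Å for C3-C1 at the transition state of the endo meta path. Here C8-C5 has covered 26% of the way to its product bond order, and C3-C1 has covered 43% of the way to its product bond order. The path comes to a barrier on the endo meta path of 14.6 kcal/mol in electronic energy above the separated molecules at ωB97M-V/def2-TZVP//B3LYP-D3(BJ)/def2-SVP in the gas phase. Between its two sides stands a reaction energy of -47.9 kcal/mol in electronic energy between the separate, relaxed molecules of the two sides at ωB97M-V/def2-TZVP//B3LYP-D3(BJ)/def2-SVP in the gas phase on the endo meta path.

With all four barriers in hand, can one path be named? Begin with the two endo paths: the barrier in electronic energy above the separated molecules at ωB97M-V/def2-TZVP//B3LYP-D3(BJ)/def2-SVP in the gas phase of the endo ortho path and that of the endo meta path lie 0.4 kcal/mol apart, which counts as about the same. The endo ortho path and the endo meta path lie too close to name a winner. And the two exo paths? The barrier in electronic energy above the separated molecules at ωB97M-V/def2-TZVP//B3LYP-D3(BJ)/def2-SVP in the gas phase on the exo meta path, 15.8 kcal/mol, and that on the exo ortho path, 15.2 kcal/mol, are about the same. How do the endo ortho and exo meta paths compare? From the endo ortho path to the exo meta path the barrier in electronic energy above the separated molecules at ωB97M-V/def2-TZVP//B3LYP-D3(BJ)/def2-SVP in the gas phase goes up by 1.6 kcal/mol, from 14.2 kcal/mol to 15.8 kcal/mol. Across the series the calculation has a range of 1.6 kcal/mol between the lowest and the highest value of the barrier in electronic energy above the separated molecules at ωB97M-V/def2-TZVP//B3LYP-D3(BJ)/def2-SVP in the gas phase in the series.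

That leaves the transition states themselves. Which new bond has come further on each path? At the transition state of the exo ortho path, C8-C1 is further along than C3-C5, and at the transition state of the endo ortho path, C8-C1 is further along than C3-C5. On the meta side, C3-C1 is further along than C8-C5 at the transition state of the exo meta path, and at the transition state of the endo meta path, C8-C5 is less advanced than C3-C1. And where do the four saddle points stand on the way from reactants to products? The transition state is early in all four paths.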